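Take your seat and look at what the forecaster had on the desk. It could see the structures and the bonds that change, and it could see no number of the calculation: no energy, no distance, no bond order. Here is the step as drawn: `CC(=O)O[C:3]1=[CH:5][C:2](=O)[C@H:6]1F>>CC(=O)O/[C:3]([CH:5]=[C:2]=O)=[CH:6]\F`.

The step drawn here, read from left to right, is an electrocyclic ring opening of a cyclobutenone to a vinylketene.

What can you read off the left-hand side? A four-membered ring of C2, C3, C5 and C6. C2 carries the carbonyl oxygen, C3 carries the acetoxy group through its oxygen, and C6 carries fluorine and one hydrogen. C3 and C5 are joined by the ring double bond. And on the right? The ring is gone, for C2-C6 breaks. C2-C5 rises to a double bond, so C2 ends up in the ketene, doubly bonded to both C5 and its oxygen. C3-C6 rises to a double bond, and C5-C3 drops to a single bond. The fluorine stays on C6, and the acetoxy group stays on C3.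

What would you make of the fluorine? The forecaster reasoned that it should rotate outward as the ring opens. It thought that its lone pairs would then help the transition state. The forecaster argued that the acetoxy group on C3 should give a small further help. It concluded that the barrier should come somewhat below that of the bare cyclobutenone.

And the breaking bond? The forecaster expected C2-C6 to be stretched beyond a normal single bond at the transition state, but it expected the bond to be still some way from broken.

And the position of the transition state? The forecaster reasoned that the ketene should be no deep sink, and that the transition state should therefore be central, midway along the coordinate.

Now to the calculation. One convention comes first: barriers are counted from the reactant at its lowest located minimum; unless something else is named they are given in electronic energy, in the gas phase, at ωB97M-V/def2-TZVP//B3LYP-D3(BJ)/def2-SVP. Start at the two ends of the step, which are linked by a reaction energy in electronic energy between the separate, relaxed molecules of the two sides at ωB97M-V/def2-TZVP//B3LYP-D3(BJ)/def2-SVP in the gas phase that comes to 3.8 kcal/mol. And the climb between them? In the calculation, with the saddle point and the minima on both sides kept as optimised at B3LYP-D3(BJ)/def2-SVP, the barrier in electronic energy above the reactant at its lowest located minimum in the gas phase comes to 21.9 kcal/mol at B3LYP-D3(BJ)/def2-SVP, 22.9 kcal/mol at B3LYP/6-31G(d), 25.5 kcal/mol at M06-2X/6-311+G(d,p), 27.1 kcal/mol at ωB97X-D/def2-SVP and 25.9 kcal/mol at ωB97M-V/def2-TZVP. On the height, the blind forecast of 27.0 kcal/mol for the barrier in electronic energy above the reactant at its lowest located minimum at ωB97M-V/def2-TZVP//B3LYP-D3(BJ)/def2-SVP in the gas phase came out 1.1 kcal/mol too high, which counts as a hit.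

What does a continuum around the molecule do? Going from the gas phase to the SMD (solvation model based on density) continuum model of toluene at B3LYP-D3(BJ)/def2-SVP, in electronic energy, raises the barrier, counted from the reactant at its lowest located minimum, by 1.9 kcal/mol. Going from the gas phase to the SMD (solvation model based on density) continuum model of acetonitrile at B3LYP-D3(BJ)/def2-SVP, in electronic energy, raises the barrier, counted from the reactant at its lowest located minimum, by 2.8 kcal/mol.

Back to the isolated molecule and the shape of the route. The path has a single stage. The saddle point on it has a single imaginary frequency of 482i cm-1.

Now the bond that breaks. The optimised structures take us from a C2-C6 distance of 1.57 Å at the reactant end of the path to a C2-C6 distance of 2.12 Å at the transition state. The forecast of 2.10 Å for C2-C6 came out 0.02 Å too short, which counts as a hit.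

Turn next to the bonding itself; by bond order is meant the Wiberg bond order in the IAO basis, by charge the IAO charge, at B3LYP-D3(BJ)/def2-SVP. What does the saddle point carry? The computed structure has C2-C6 with a bond order of 0.39 at the transition state. Beside it stand C2-C5 with a bond order of 1.35, C3-C6 with a bond order of 1.29 and C5-C3 with a bond order of 1.33. C2-C6 stands at 58% of its change in bond order. As for the look of the saddle point, the blind forecast that the transition state would be central holds: the saddle point is central.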